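Start with what the drawing settles: `C=C[N:2]=[N+:5]=[N-:8].CCO[C:1]1=[CH:9]CCC1>>C=C[N:2]1[N:5]=[N:8][C@@H:9]2CCC[C@:1]12OCC`. N2 carries a vinyl group. C1 carries the ethoxy group and C9 a single hydrogen, and these two carbons are neighbours in a five-membered ring.

As drawn, from left to right, this step is a 1,3-dipolar cycloaddition of an azide to an alkene. Partner A is `C=C[N:2]=[N+:5]=[N-:8]`, which bears N2, N5 and N8, and partner B is `CCO[C:1]1=[CH:9]CCC1`, which bears C1 and C9.

What must change? Two bonds form, N2-C1 and N8-C9, so a new five-membered ring closes through N2, N5, N8, C9 and C1. C1-C9 drops to a single bond, and N2-N5 drops to a single bond.

What can be said about the two new bonds before any number is in hand? The forecaster reasoned that the ether oxygen would make C9 strongly nucleophilic. From the structures one would expect the filled orbital of partner B to be largest on C9 and the empty orbital of partner A to be largest on N8. The forecaster concluded that N8-C9 would be further along at the transition state. The forecaster expected N2-C1 to lag clearly at the more substituted carbon with the ethoxy group. The forecaster judged that the vinyl group on N2 would help somewhat, but that azide additions to simple alkenes would remain moderately slow. It reasoned that the alkene in its ring would cost something on the way to the bicyclic product.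

So what has to be known now? The distances at the saddle point come next. The optimised structure has lengths of 2.33 Å for N2-C1 and 2.07 Å for N8-C9 at the transition state. The forecast of 2.45 Å for N2-C1 was 0.12 Å too long, which counts as a hit. The forecast of 2.05 Å for N8-C9 was 0.02 Å too short, which counts as a hit. For comparison, the path ends with an N2-C1 distance of 1.47 Å at the product end of the path and an N8-C9 distance of 1.48 Å.

Distances leave one thing open. By bond order is meant the Wiberg bond order in the IAO basis, by charge the IAO charge, at B3LYP-D3(BJ)/def2-SVP. How far has each new bond come at that point? N2-C1 has covered 22% of the way to its product bond order at the transition state, and N8-C9 has covered 41% of the way to its product bond order. Along the path N2-C1 lags behind N8-C9. The blind forecast that N8-C9 would be further along than N2-C1 at the transition state holds: at the transition state, N8-C9 is further along than N2-C1.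

Where does that put the saddle point between the two ends? The two forming bonds have made 32% of their change in bond order on average at the transition state, and the transition state is early. How many stages does the path have? The path runs in one stage.

Which partner gives electrons on the way up? Partner B has given up 0.23 e of charge at the transition state, and partner A has taken up 0.23 e of charge at the transition state.

How high is the climb, and from where is it counted? Unless something else is named, barriers are counted from the complex of the two partners and given in electronic energy, in the gas phase, at ωB97M-V/def2-TZVP//B3LYP-D3(BJ)/def2-SVP. The calculation arrives at a barrier that comes to 22.6 kcal/mol above the complex of the two partners, in electronic energy at ωB97M-V/def2-TZVP//B3LYP-D3(BJ)/def2-SVP in the gas phase. The blind forecast of 22.0 kcal/mol for the barrier in electronic energy above the complex of the two partners at ωB97M-V/def2-TZVP//B3LYP-D3(BJ)/def2-SVP in the gas phase was 0.6 kcal/mol too low, which counts as a hit.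

What does it cost to bend each partner into shape? The electronic distortion energy of partner A at B3LYP-D3(BJ)/def2-SVP in the gas phase, 24.5 kcal/mol, is larger than that of partner B, 8.7 kcal/mol. And what acts between the two bent partners? The computed answer is an electronic interaction energy of -22.1 kcal/mol between the two distorted partners at the transition state at B3LYP-D3(BJ)/def2-SVP in the gas phase.

Where does the step end? The path closes with a -31.5 kcal/mol reaction energy between the minima at the two ends of the path, in electronic energy at ωB97M-V/def2-TZVP//B3LYP-D3(BJ)/def2-SVP in the gas phase.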